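`CC[C:4](=O)[O:8]/[C:7](C)=[N:1]/c1ccncc1`

Same in both reactions: the carbonyl carbon C4, with its ethyl group and its carbonyl oxygen, is bound to O8; O8 is bound to C7; C7 carries a methyl group and a double bond to N1. Drawn with the 4-pyridyl group, that is `CC[C:4](=O)[O:8]/[C:7](C)=[N:1]/c1ccncc1>>CC[C:4](=O)[N:1](c1ccncc1)[C:7](C)=[O:8]`. Drawn with the dimethoxymethyl group, it is `CC[C:4](=O)[O:8]/[C:7](C)=[N:1]/C(OC)OC>>CC[C:4](=O)[N:1](C(OC)OC)[C:7](C)=[O:8]`.

Reading the drawings: the acyl group moves from O8 to N1. N1-C4 forms and O8-C4 breaks. C7-O8 rises to a double bond and C7-N1 drops to a single bond. Both members have this same set of changes.

The one thing changed is the group on N1. The 4-pyridyl group is a six-membered ring with one nitrogen, joined through the carbon opposite that nitrogen. The dimethoxymethyl group is one carbon bearing two methoxy groups and a hydrogen. Either way, the group sits directly on an atom that gains a bond in the step.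

Questions for myself: how high is the barrier with each group? At the transition state, how far has N1-C4 come in each member, and what about O8-C4? Where does each step end?

Barriers to begin with, and the convention for them: unless something else is named, barriers are counted from the reactant at its lowest located minimum and given in electronic energy, in the gas phase, at ωB97M-V/def2-TZVP//B3LYP-D3(BJ)/def2-SVP. In the calculation, from the dimethoxymethyl member to the 4-pyridyl member the barrier in electronic energy above the reactant at its lowest located minimum at ωB97M-V/def2-TZVP//B3LYP-D3(BJ)/def2-SVP in the gas phase goes up by 4.5 kcal/mol, from 16.6 kcal/mol to 21.1 kcal/mol.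

Now the two transition states. The group stands on N1. The bond to open with is N1-C4, the one that closes onto that atom. A note on the measure: bond orders are Wiberg bond orders in the IAO basis, at B3LYP-D3(BJ)/def2-SVP. How far has N1-C4 got in each member? The share of its change in bond order that N1-C4 has made at the transition state of the 4-pyridyl member, 37%, is smaller than that at the transition state of the dimethoxymethyl member, 43%.

Then the other side of the moving acyl group: O8-C4, the bond that breaks, and the distances from C4 to its two partners. The two members are about the same in the N1-C4 distance, the O8-C4 distance and the share of its change in bond order that O8-C4 has made, all at the transition state.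

Where do the two saddle points stand on the path? The transition state is central in both members.

Now the end of the step, with C4 on N1 and O8 left as a carbonyl oxygen on C7. The reaction energy in electronic energy between the reactant and the product, each at its lowest located minimum at ωB97M-V/def2-TZVP//B3LYP-D3(BJ)/def2-SVP in the gas phase for the dimethoxymethyl member, -14.4 kcal/mol, is lower than that for the 4-pyridyl member, -10.0 kcal/mol.

For later: how far does the effect on the barrier hang on the level? At the geometry's own level, the barrier in electronic energy above the reactant at its lowest located minimum at B3LYP-D3(BJ)/def2-SVP in the gas phase for the 4-pyridyl member, 18.3 kcal/mol, is higher than that for the dimethoxymethyl member, 14.3 kcal/mol.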